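`[F:1][C:4][F:8].O=[N+]([O-])c1ccc([C:3]#[C:7]c2ccccc2)cc1>>O=[N+]([O-])c1ccc([C:3]2=[C:7](c3ccccc3)[C:4]2([F:1])[F:8])cc1`

`[F:1][C:4][F:8].CC(C)O[C:3]#[C:7]c1ccccc1>>CC(C)O[C:3]1=[C:7](c2ccccc2)[C:4]1([F:1])[F:8]`

One class holds both reactions shown: taken from left to right as drawn, either one is an addition of a singlet carbene to an alkyne (a cyclopropene forms).

Same in both reactions: the left-hand side holds difluorocarbene, with F1 and F8 on C4, plus an alkyne in which C3 is joined to C7 and C7 carries a phenyl ring. The right-hand side of each is a single molecule, a cyclopropene with one three-membered ring. Its ring atoms are C3, C7 and C4, and C4 is the ring carbon that carries both fluorines. The right-hand side has two bonds that the left-hand side lacks: C4-C3 and C4-C7. No bond is gone. C3-C7 is drawn triple on the left-hand side and double on the right-hand side.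

The one thing changed from one member to the other is the group on C3. In the 4-nitrophenyl member it is a benzene ring bonded to C3 through one ring carbon, with the nitro group further off, on the ring carbon para to that one. In the isopropoxy member it is an oxygen atom bonded to C3, and that oxygen carries an isopropyl group. In each member the group stands directly on C3 on both sides of the reaction, on an atom whose bonds change.

Right-hand side less left-hand side, taken between the separate, relaxed molecules of the two sides: that is either member's reaction energy; the four numbers rest on the structures optimised in the gas phase; lower means further towards the negative; at 1.0 kcal/mol or less apart, two reaction energies are too close to call; the level B3LYP-D3(BJ)/def2-SVP and electronic energy are common to the four reaction energies.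

The reaction energies in the gas phase are -56.6 kcal/mol (the 4-nitrophenyl member) and -65.6 kcal/mol (the isopropoxy member); the difference comes to 9.0 kcal/mol, and the lower value belongs to the isopropoxy member.

In a conductor-like polarizable continuum model of toluene the 4-nitrophenyl member shows a reaction energy of -56.9 kcal/mol, the isopropoxy member one of -65.1 kcal/mol; the isopropoxy member's reaction energy is the lower of the two, by 8.2 kcal/mol.

The difference, the isopropoxy member's reaction energy less the 4-nitrophenyl member's, is itself a reaction energy: that of a formal exchange, the isopropoxy member's reaction run forwards and the 4-nitrophenyl member's run backwards.

The step from the gas phase to the conductor-like model of toluene changes the reaction energy of the 4-nitrophenyl member by -0.3 kcal/mol and that of the isopropoxy member by +0.5 kcal/mol; that takes the difference from -9.0 kcal/mol to -8.2 kcal/mol: a change of 0.8 kcal/mol.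

For 177 pairs from 135 reactions of the class, the median sizes are 0.3 kcal/mol for the shift of a reaction energy and 0.2 kcal/mol for the change of a difference; in eight pairs out of ten the change stays at 0.4 kcal/mol or less; for the 79 pairs that can be ranked in the gas phase, the ranking in the conductor-like model of toluene is the same in 72, reversed in none and too close to call in 7; that count includes this pair.

If the pair is a new one of this class, take the difference in the conductor-like model of toluene to be its value in the gas phase: within 0.4 kcal/mol of that value eight times out of ten; of the 79 ranked pairs the ranking survives in 72; the 0.2 kcal/mol of a difference compares with 0.3 kcal/mol for a reaction energy on its own: larger, though not double; what is measured is the change of medium, not the error of the continuum model.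

In this pair the difference changes by 0.8 kcal/mol, outside the rule's 0.4 kcal/mol; the isopropoxy member stays the lower member, in the gas phase and in the conductor-like model of toluene.

How often such an estimate holds was counted on some computed cases of the class; for further cases it may hold less often.

On the same geometries the more reliable ωB97M-V/def2-TZVP gives gas-phase reaction energies of -50.9 kcal/mol for the 4-nitrophenyl member and -59.3 kcal/mol for the isopropoxy member.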